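What separates the barriers of this step between two kinds of calculation, and what allowance does that give for a next step of its class? In `C[CH2:5]C.C[C:3](N)(N)[CH:1]=O>>C[CH:3](N)N.C[CH:5](C)[CH:1]=O`, C3 carries a methyl group and two amino groups and is bonded to C1, the carbon of a formyl group, while C5 is the central carbon of propane, with two methyl groups and two hydrogens, one of them H5. In this step a carbon-carbon bond forms, a carbon-hydrogen bond forms, a carbon-carbon bond breaks and a carbon-hydrogen bond breaks; the steps of its class, steps that start from two molecules, taken from a public data set and computed anew, all share this pattern of bonds between the same elements. For the class it counts which bonds change and which of them share an atom, nothing else in the molecules; no member has more than 10 non-hydrogen atoms.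

The partner of propane is an aldehyde whose alpha carbon C3 bears no hydrogen. C1 bears one hydrogen and a double bond to oxygen. Two bonds break: C5-H5 in propane and C3-C1 in the aldehyde. At the saddle point, C1, C3, H5 and C5 form a ring of four atoms. Two bonds form. The new bond C3-H5 gives the diamine `C[CH:3](N)N`, where C3 bears a methyl group, two amino groups and a hydrogen. The new bond C1-C5 gives the aldehyde `C[CH:5](C)[CH:1]=O`, where C5 bears two methyl groups, one hydrogen and the formyl group.

The geometries come from B3LYP-D3(BJ)/def2-SVP; the barriers, electronic energies in the gas phase, count from the separated molecules. The barrier of this step: 75.8 kcal/mol at M06-2X/def2-TZVP; 77.7 kcal/mol at ωB97M-V/def2-TZVP; the move, +1.9 kcal/mol. That move has a median of +1.5 kcal/mol in its class (86 steps computed alike) and runs from +0.8 kcal/mol to +1.9 kcal/mol in eight of ten: this step lies at the upper edge of that span. Take the barrier at M06-2X/def2-TZVP of a next step computed alike and add the median of its class; the barrier at ωB97M-V/def2-TZVP should lie within 0.7 kcal/mol of that: in the class itself that held for eight of ten or more of the steps. With nothing added this step's barriers at M06-2X/def2-TZVP and at ωB97M-V/def2-TZVP lie 1.9 kcal/mol apart; the class's median added gives a sum of 77.3 kcal/mol, 0.4 kcal/mol away: within the allowance. This step belongs to the 86 steps counted.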